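How far can the drawn structures alone take us on this step: how high is the barrier, and what does the transition state look like?

Begin with what the forecaster could see: the structures, the bonds that change, the level, the medium and what was asked. It saw no number of the calculation. So let us look at what it had in front of it. The reaction as drawn is `COc1ccc([C:5]#[N+:2][CH2-:1])cc1.[CH:4]#[CH:6]>>COc1ccc([C:5]2=[N:2][CH2:1][CH:6]=[CH:4]2)cc1`. As drawn, from left to right, this step is a 1,3-dipolar cycloaddition of a nitrile ylide to an alkyne. Partner A is `[CH2-:1][N+:2]#[C:5]c1ccc(OC)cc1`, which bears C1, N2 and C5, and partner B is `[CH:4]#[CH:6]`, which bears C4 and C6.

Now read the drawing slowly. In partner A, C5 carries the aryl ring with its para methoxy group and is joined to N2 by a triple bond. N2 bears the formal positive charge and is joined to C1, a methylene end with the formal negative charge. Partner B has a triple bond between C4 and C6. Two bonds form, C5-C4 and C1-C6. In the product, N2 is joined to C5 by a double bond and to C1 by a single bond, and C4 and C6 are joined by a double bond. The product is drawn with a five-membered ring.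

From there the forecaster went on to the energy and the geometry. The forecaster argued that the nitrile ylide would be high in energy and already bent. It concluded that the barrier above the complex should be easy to cross. The forecaster reasoned that an exothermic step with such a barrier should have an early transition state. The forecaster pictured both forming bonds as still long at that point. The forecaster reasoned that the filled orbital concentrated on C1 would donate into the empty orbital of the alkyne, but was probably mistaken to place it on C1, as in a bent nitrile ylide it is usually largest on the nitrile carbon, C5. On the forecaster's premise, C1-C6 should be the leading bond. The forecaster thought the aryl group on C5 would hold back C5-C4 further. It expected C1-C6 to be clearly shorter than C5-C4.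

Now to the calculation. Unless the sentence names something else, read every energy as electronic energy at ωB97M-V/def2-TZVP on geometries from B3LYP-D3(BJ)/def2-SVP in the gas phase and every barrier as measured from the complex of the two partners. Start with the height of the climb. The barrier in electronic energy above the complex of the two partners in the gas phase, always with the saddle point and the minima on both sides as optimised at B3LYP-D3(BJ)/def2-SVP, comes to 9.7 kcal/mol at B3LYP-D3(BJ)/def2-SVP, 11.7 kcal/mol at B3LYP/6-31G(d), 11.5 kcal/mol at ωB97X-D/def2-SVP, 12.0 kcal/mol at ωB97X-D/def2-TZVP and 11.2 kcal/mol at ωB97M-V/def2-TZVP. The blind forecast of 10.0 kcal/mol for the barrier in electronic energy above the complex of the two partners at ωB97M-V/def2-TZVP//B3LYP-D3(BJ)/def2-SVP in the gas phase proved 1.2 kcal/mol too low, which counts as a hit. The step as a whole comes to a reaction energy of -93.1 kcal/mol between the minima at the two ends of the path, in electronic energy at ωB97M-V/def2-TZVP//B3LYP-D3(BJ)/def2-SVP in the gas phase.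

Turn next to the saddle point, and to the bond at the aryl end of partner A. The optimised structure has C5-C4 at 2.46 Å at the transition state. The forecast of 2.62 Å for C5-C4 proved 0.16 Å too long. At the methylene end, the same structure shows C1-C6 at 2.50 Å. The forecast of 2.22 Å for C1-C6 proved 0.28 Å too short. Set side by side, C1-C6 at the transition state, 2.50 Å, is longer than C5-C4, 2.46 Å. For scale, the finished ring has C5-C4 at 1.48 Å at the product end of the path and C1-C6 at 1.50 Å.

Distances are one way of asking how far the bonds have come, and electrons are another. By bond order is meant the Wiberg bond order in the IAO basis, by charge the IAO charge, at B3LYP-D3(BJ)/def2-SVP. The saddle point carries a bond order of 0.21 for C5-C4 at the transition state and a bond order of 0.21 for C1-C6. Bonds already present in the partners come next, with a bond order of 2.73 for C4-C6 and a bond order of 1.48 for C1-N2.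

Does charge pass between the partners? Partner A has given up 0.11 e of charge at the transition state, and partner B has taken up 0.11 e of charge at the transition state. For one atom, the calculation sets a charge of -0.09 e on C5 at the reactant end of the path beside a charge of 0.02 e on C5 at the transition state.

What remains is how these bonds stand on the path. C5-C4 has made 18% of its change in bond order, and C1-C6 has made 20% of its change in bond order. The two forming bonds have made 19% of their change in bond order on average. At the transition state, C1-C6 and C5-C4 are about equally far along. The path has a single stage. Last comes the position of the saddle point on that path. The blind forecast that the transition state would be early holds: the transition state is early.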